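`C[C:8]#[N+:1][C-:6](C)[C:4](C)=[O:7]>>C[c:8]1[n:1][c:6](C)[c:4](C)[o:7]1`

`C[C:8]#[N+:1][C-:6](C1CCCC1)[C:4](C)=[O:7]>>C[c:8]1[n:1][c:6](C2CCCC2)[c:4](C)[o:7]1`

The two reactions drawn here belong to one class: read from left to right, each is a ring closure of a C-acyl nitrile ylide to an oxazole.

The single change between the two structures is the group on C6: a methyl group in the methyl member, and a cyclopentyl group, bound through one of its ring carbons, in the cyclopentyl member. In each reactant the reacting atoms form an open chain. C8 carries a methyl group and is triply bonded to N1, which bears the formal positive charge. N1 is bonded to C6, which bears the formal negative charge, and C6 is bonded to C4, the carbonyl carbon of an acetyl group whose oxygen is O7. In both members one new bond forms, C8-O7, and no bond breaks. In the same step C6-C4 rises to a double bond, C4-O7 drops to a single bond, and C8-N1 drops from a triple to a double bond. The varied group stands on neither end of C8-O7: C6 lies two bonds from C8 through N1 and two bonds from O7 through C4, and it is itself an end of C6-C4. Each product is a neutral oxazole, a five-membered ring holding one oxygen and one nitrogen. The methyl member gives an oxazole with a methyl group on each of C8, C6 and C4; the cyclopentyl member gives one with methyl groups on C8 and C4 and the cyclopentyl group on C6.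

The geometries come from the gas phase for both media; both members' barriers are counted from the reactant at its lowest located minimum; the kind of energy and the level stay the same throughout: electronic energy, at B3LYP-D3(BJ)/def2-SVP; at 1.0 kcal/mol or less a gap counts as too close to call. In the gas phase the calculation gives 2.1 kcal/mol for the methyl member and 4.5 kcal/mol for the cyclopentyl member; the methyl member's is the lower by 2.4 kcal/mol. In a conductor-like polarizable continuum model of acetonitrile one finds a barrier of 3.6 kcal/mol for the methyl member and of 5.4 kcal/mol for the cyclopentyl member; the gap is 1.8 kcal/mol, and the lower barrier is the methyl member's. From the gas phase to the conductor-like model of acetonitrile the methyl member's barrier moves by +1.5 kcal/mol and the cyclopentyl member's by +0.9 kcal/mol; taken as the cyclopentyl member's barrier less the methyl member's, the gap is +2.4 kcal/mol in the gas phase and +1.8 kcal/mol in the conductor-like model of acetonitrile, a move of 0.6 kcal/mol. With 39 pairs of 40 reactions of this class counted, the median size of a barrier's move is 1.4 kcal/mol, that of a gap's move 0.5 kcal/mol; 1.1 kcal/mol or less is the move of eight gaps in ten; counted over the 22 pairs whose gap is called in the gas phase: the same order in the conductor-like model of acetonitrile in 14, the other order in none, too close to call in 8; this pair is one of those counted. Turning to a further pair of the class, carry the gap over from the gas phase to the conductor-like model of acetonitrile unchanged and allow 1.1 kcal/mol, which covers eight cases of ten; a single barrier is another matter: its median move, 1.4 kcal/mol, is at least twice the gap's, 0.5 kcal/mol; these numbers leave aside how near the continuum model comes to the truth. With 0.6 kcal/mol, the move of this pair's gap lies within the allowance of 1.1 kcal/mol; the order of the two holds, with the methyl member the lower in the gas phase as in the conductor-like model of acetonitrile.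

How often such an estimate holds was counted on some computed cases of the class; for further cases it may hold less often.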